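The step is drawn here: `[Rh+2:8]<-1<-2<-3<-4([O:1]C(=[O:2])C(C)(C)C)(<-[n:4]5c(-c6[cH:5]c([NH:3]C(=O)C)ccc6)ccnc5[NH:6]c5ccc(O)cc5)<-[c]5([c]1(C)[c-]2([c]3(C)[c]45C)C)C>>[Rh+2:8]<-1<-2<-3<-4<-5([c:5]6c([NH:3]C(C)=O)cccc6-c6ccnc([NH:6]c7ccc(O)cc7)[n:4]61)(<-[c]1(C)[c]2(C)[c-]3(C)[c]4(C)[c]15C)<-[O:1]=C(C(C)(C)C)[OH:2]` Start at the hydroxyl on the far phenyl ring and walk toward the metal. That ring is bonded to the nitrogen holding H6, and this nitrogen sits on the pyrimidine carbon at one side of N4. The carbon at the other side of N4 carries the arene ring, and N4 itself lends electrons to Rh8. In the arene ring, C5 holds H5 and lies between the pyrimidine-bearing carbon and the carbon bearing the acetamido group, whose nitrogen holds H3. Arrows mark atoms through which ligands lend electrons to the metal, and neighbouring carbons with arrows are held side-on as one unit. The neural network potential OrbMol v2 provided both energies and geometries. In the starting complex Rh8 holds pentamethylcyclopentadienyl and pivalate. At the start C5 is within reach of Rh8, a contact that is not drawn. The step is a carbon-hydrogen cleavage at rhodium in which a bound carboxylate takes the hydrogen. In the drawing Rh8-C5 and H5-O2 form while C5-H5 breaks. Opening the carboxylate chelate comes before this step and is not in the barrier.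

The forecaster had the structures, the kind of step and a remark on the starting form, and no number. It pictured an electron-rich but cationic half-sandwich rhodium with N4 already bound and the pivalate held through O1, leaving O2 free to swing toward H5. As C5 already touched Rh8, it judged that the barrier mainly paid for stretching C5-H5 while O2 approached. A fairly strong internal base and an arene bond made more acidic by the cation argued for a modest barrier, while two things argued for a cost a little above an unhindered case: C5 lay between two substituted carbons and faced the methylated ring, and any hydrogen bonds from H3 or H6 to the carboxylate oxygens would weaken as O2 took the proton. For the end it weighed a strong rhodium-aryl bond, a five-membered metallacycle and neutral pivalic acid held through O1 against the lost charge-stabilising bond to the cation and the acetamido group crowded against the metal, and it settled on slight endothermicity. It placed the saddle fairly late in proton transfer, with the metal-carbon bond substantially formed and the proton partly on O2.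

OrbMol v2 imitates ωB97M-V/def2-TZVPD; a small network trained at that level on similar steps corrected the electronic energies. The whole holds a single positive charge overall, and the counterion was left out. The scale is gas-phase electronic energy, from the starting minimum. The calculation gives a saddle point 16.5 kcal/mol above the start. One starting conformer stands behind the barrier. On the barrier the forecaster named 14.0 kcal/mol, which is 2.5 kcal/mol too low. The end lies 5.6 kcal/mol above the start, which leaves a return barrier of 10.9 kcal/mol. The guess of 4.0 kcal/mol for the end minus the start proved 1.6 kcal/mol too low. The electronic energies include no zero-point energy, while a hydrogen moves in this step.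

The geometry follows the bonds named in the drawing. Rh8-C5 is 2.20 Å at the top of the barrier, against 2.52 Å in the starting form and 2.05 Å in the final form. For Rh8-C5 in the transition structure the forecast came to 2.23 Å, 0.03 Å too long. C5-H5 is 1.09 Å in the starting form and 1.39 Å at the top of the barrier. The guess for C5-H5 at the saddle, 1.36 Å, came out 0.03 Å too short. H5-O2 is 1.27 Å at the top of the barrier and 0.99 Å in the final form. At the top of the barrier the angle C5-H5-O2 comes to 167°. In the starting form Rh8-O1 is 2.08 Å, at the top of the barrier 2.13 Å, in the final form 2.17 Å. At the top of the barrier the angle O1-Rh8-C5 comes to 101°. The angle N4-Rh8-C5 is 77° at the top of the barrier and 78° in the final form. The distance H3···O2 runs from 1.9 Å in the starting form to 2.3 Å at the top of the barrier and to 3.3 Å in the final form. In the starting form the distance H6···O1 is 2.0 Å, at the top of the barrier 2.1 Å, in the final form 2.4 Å. The earlier and later steps of the cycle were not computed.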